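Let us begin with what is drawn on the board: `c1ccc([C:3]#[N+:1][S-:8])cc1.CC/[CH:5]=[CH:9]\C>>CC[C@H:5]1[C:3](c2ccccc2)=[N:1][S:8][C@H:9]1C`. C3 carries the phenyl ring and is triply bonded to N1, and N1 carries S8. The double bond of the other reactant joins C5 and C9. C9 bears a methyl group and C5 bears an ethyl group. Two bonds form, C3-C5 and S8-C9. The product has a five-membered ring.

Now we write the second reaction beneath it: `c1ccc([C:3]#[N+:1][S-:8])cc1.C/[CH:9]=[CH:5]\CC#N>>C[C@@H:9]1[S:8][N:1]=[C:3](c2ccccc2)[C@@H:5]1CC#N`. The sulfur-bearing reactant is unchanged, and C9 still bears its methyl group. The group on C5 is now cyanomethyl. C5 takes a new bond, so the change sits directly on a reacting atom. A methylene is attached to C5 in both members, and the cyano group stands one carbon out from C5.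

From the structures one would expect the two groups to be alike in size where they meet C5. The forecaster reasoned that any difference had to come from electronics. The forecaster reasoned that the ethyl group would leave the double bond electron-rich and poorly matched to this reactant. The cyano group should pull electron density out of the double bond by induction. The intervening methylene should damp that pull. The forecaster concluded that the cyanomethyl member would have the lower barrier, and it expected a damped gap.

Here the level is ωB97M-V/def2-TZVP//B3LYP-D3(BJ)/def2-SVP in the gas phase, energies are told in electronic energy and a barrier is measured from the separated molecules, save where something else is named. On the direction: the blind forecast that the cyanomethyl member would have the lower barrier holds: the barrier in electronic energy above the separated molecules at ωB97M-V/def2-TZVP//B3LYP-D3(BJ)/def2-SVP in the gas phase for the ethyl member, 11.2 kcal/mol, is higher than that for the cyanomethyl member, 9.1 kcal/mol. The blind forecast of 1.0 kcal/mol for the gap by which the cyanomethyl member would lie below the other, both barriers taken in electronic energy above the separated molecules at ωB97M-V/def2-TZVP//B3LYP-D3(BJ)/def2-SVP in the gas phase, came out 1.1 kcal/mol too small, which counts as a hit. Going from one member to the other, the barrier in electronic energy above the separated molecules at ωB97M-V/def2-TZVP//B3LYP-D3(BJ)/def2-SVP in the gas phase of the cyanomethyl member lies 2.1 kcal/mol below that of the ethyl member. For comparison, the barrier in electronic energy above the separated molecules at B3LYP-D3(BJ)/def2-SVP in the gas phase for the cyanomethyl member, 4.6 kcal/mol, is lower than that for the ethyl member, 6.7 kcal/mol.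

We turn to the two saddle points. Bond orders are Wiberg bond orders in the IAO basis, at B3LYP-D3(BJ)/def2-SVP. The transition state is early in both members. We start at C5, where the group was changed, and write both forming bonds beside each other. The optimised structures show lengths of 2.25 Å for C3-C5 and 2.74 Å for S8-C9 at the transition state of the ethyl member, beside lengths of 2.24 Å for C3-C5 and 2.67 Å for S8-C9 at the transition state of the cyanomethyl member. The two members are about the same in the C3-C5 distance, the share of its change in bond order that C3-C5 has made and the share of its change in bond order that S8-C9 has made, all at the transition state. Then we take S8-C9, on the carbon that bears the methyl group in both members: S8-C9 at the transition state of the ethyl member, 2.74 Å, is longer than that bond at the transition state of the cyanomethyl member, 2.67 Å. C3-C5 and S8-C9 are about equally far along at the transition state of the cyanomethyl member.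

Where does each step end? The calculation has a reaction energy of -50.7 kcal/mol in electronic energy between the separate, relaxed molecules of the two sides at ωB97M-V/def2-TZVP//B3LYP-D3(BJ)/def2-SVP in the gas phase for the ethyl member. Beside it stands a reaction energy of -51.7 kcal/mol in electronic energy between the separate, relaxed molecules of the two sides at ωB97M-V/def2-TZVP//B3LYP-D3(BJ)/def2-SVP in the gas phase for the cyanomethyl member.

And the S8-C9 distance at the transition state, does it go along with the barrier?

In this pair the lower barrier in electronic energy above the separated molecules at ωB97M-V/def2-TZVP//B3LYP-D3(BJ)/def2-SVP in the gas phase goes with the shorter S8-C9 distance at the transition state.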